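The bond that breaks lies in a small ring: at the saddle point its carbons and the nitrogen that bridges them form a ring of three atoms, and bonds in the adjoining ring change order during the step. The starting material is `NC[C:7]12N[CH:9]1[CH:6]=[N:8]2`. As drawn, C7 carries the aminomethyl group and is bonded to C9, to N8 and to the ring nitrogen that bears a hydrogen. That nitrogen is also bonded to C9, so C7, C9 and this nitrogen close one small ring. C7, C9, C6 and N8 close a second ring, and the two rings share the C7-C9 bond.

The product is `NC[c:7]1[nH][cH:9][cH:6][n:8]1`, a single five-membered ring. To get there, C7-C9 breaks. Nothing new has to be joined; the remaining ring atoms keep their neighbours, and the double bonds are redrawn around the opened ring.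

The geometries of the saddle point and of the minima on both sides were optimised at B3LYP-D3(BJ)/def2-SVP in the gas phase. Every other level named below is a single point on those same structures.

For someone who wants to quote a barrier, two questions are open. How high is the climb to the point where the shared bond gives way? And how much does that number move when the energy is taken again at another level?

A word on conventions comes before any energy: unless something else is named, an energy here is an electronic energy at B3LYP-D3(BJ)/def2-SVP in the gas phase, and a barrier is counted from the minimum at the reactant end of the path.

For the climb itself, keeping the structures of the saddle point and of the minima on both sides as B3LYP-D3(BJ)/def2-SVP gave them, the barrier in electronic energy above the minimum at the reactant end of the path in the gas phase is 20.6 kcal/mol at B3LYP-D3(BJ)/def2-SVP, 20.6 kcal/mol at B3LYP/def2-SVP and 21.7 kcal/mol at ωB97M-V/def2-TZVP.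

The energy of the whole step is a separate matter. At the geometry's own level the ring opening has a reaction energy in electronic energy between the minima at the two ends of the path at B3LYP-D3(BJ)/def2-SVP in the gas phase that comes to -84.3 kcal/mol. Next in the series stands a reaction energy in electronic energy between the minima at the two ends of the path at B3LYP/def2-SVP//B3LYP-D3(BJ)/def2-SVP in the gas phase that comes to -84.3 kcal/mol. The third entry is a reaction energy in electronic energy between the minima at the two ends of the path at ωB97M-V/def2-TZVP//B3LYP-D3(BJ)/def2-SVP in the gas phase that comes to -77.6 kcal/mol.

Now the shifts of the barrier against the geometry's own level, in the same order. To begin with, in electronic energy in the gas phase, the change from B3LYP-D3(BJ)/def2-SVP to B3LYP/def2-SVP//B3LYP-D3(BJ)/def2-SVP moves the barrier, counted from the minimum at the reactant end of the path, by 0.1 kcal/mol, which counts as about the same. For the remaining level, in electronic energy in the gas phase, the change from B3LYP-D3(BJ)/def2-SVP to ωB97M-V/def2-TZVP//B3LYP-D3(BJ)/def2-SVP raises the barrier, counted from the minimum at the reactant end of the path, by 1.1 kcal/mol.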